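`C[C:6]1=[C:2](F)[CH2:8][N:4]=[N:5][CH2:7]1>>C[C:6]([C:2](F)=[CH2:8])=[CH2:7].[N:4]#[N:5]`

`C[Si](C)(C)C[C:2]1=[C:6](C)[CH2:7][N:5]=[N:4][CH2:8]1>>C[Si](C)(C)C[C:2]([C:6](C)=[CH2:7])=[CH2:8].[N:4]#[N:5]`

As drawn, from left to right, either reaction is a retro-Diels-Alder loss of dinitrogen from a 3,6-dihydropyridazine to a diene.

The single change between the two structures is the group on C2: the fluoro member carries a fluorine atom there, and the (trimethylsilyl)methyl member carries a methylene bonded to a silicon atom with three methyl groups. Each starting molecule is a six-membered ring with two nitrogens side by side. Going round the ring, the atoms are C2, C6, C7, N5, N4 and C8, with double bonds at C2-C6 and N5-N4, and C6 bears a methyl group in both members. Two bonds break, C8-N4 and C7-N5. No bond forms between atoms that were apart. Three of the carbon-carbon bonds change as drawn: C8-C2 rises to a double bond, C6-C7 rises to a double bond, and C2-C6 drops to a single bond. N5-N4 rises to a triple bond. The changed group stands on C2, which is an end of neither breaking bond and sits next to C8, a carbon that loses its bond to N4. The products are dinitrogen, from N4 and N5, and an open-chain diene with methylene ends at C7 and C8, which keeps the group on C2 and the methyl group on C6.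

A gap is called only where it is larger than 1.0 kcal/mol; either member's barrier starts from the reactant at its lowest located minimum; all barriers here are electronic energies from one level, B3LYP-D3(BJ)/def2-SVP; the energies in both media rest on the geometries optimised in the gas phase. In the gas phase, the fluoro member has a barrier of 10.7 kcal/mol and the (trimethylsilyl)methyl member one of 12.5 kcal/mol; the gap is 1.8 kcal/mol, and the lower barrier is the fluoro member's. The fluoro member's barrier stands at 12.5 kcal/mol and the (trimethylsilyl)methyl member's at 14.6 kcal/mol in a conductor-like polarizable continuum model of acetonitrile; the gap is 2.1 kcal/mol, and the lower barrier is the fluoro member's. The barriers move by +1.8 kcal/mol for the fluoro member and by +2.1 kcal/mol for the (trimethylsilyl)methyl member between the gas phase and the conductor-like model of acetonitrile; the gap between the two, counted as the (trimethylsilyl)methyl member's barrier less the fluoro member's, changes from +1.8 kcal/mol to +2.1 kcal/mol, by 0.3 kcal/mol. Across 315 counted pairs of 253 reactions in this class, the same change of medium moves a barrier by 1.9 kcal/mol in the median and a pair's gap by 0.4 kcal/mol, sizes without sign; eight of ten gaps move by 0.8 kcal/mol or less; of the 144 pairs whose gap is called in the gas phase, the order in the conductor-like model of acetonitrile is the same in 124, the reverse in 1 and too close to call in 19; this pair is one of those counted. For a further pair of this class, the gap in the conductor-like model of acetonitrile is usually found within 0.8 kcal/mol of the gap in the gas phase; against a gap's 0.4 kcal/mol, a barrier's own median move is 1.9 kcal/mol: twice as much or more; what is counted is what the change of medium does to a pair's gap, not the error of the continuum model. The gap of this pair moves by 0.3 kcal/mol, which lies within the 0.8 kcal/mol that covers eight cases of ten; the pair's order holds: the fluoro member has the lower barrier in the gas phase and in the conductor-like model of acetonitrile.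

How often such an estimate holds was counted on some computed cases of the class; for further cases it may hold less often.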